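`C[C:4]([O:6][CH2:8][C:7](c1ccoc1)=[CH2:2])=[S:5]`

The job is to make S5-C2 and break O6-C8 in `C[C:4]([O:6][CH2:8][C:7](c1ccoc1)=[CH2:2])=[S:5]>>C[C:4](=[O:6])[S:5][CH2:2][C:7](c1ccoc1)=[CH2:8]`. The step drawn here, read from left to right, is a [3,3] rearrangement of an O-allylic thiono compound to the S-allylic thiolo compound, drawn as one step. On the left stands `[CH2:2]=[C:7]([CH2:8][O:6][C:4](C)=[S:5])c1ccoc1`. Its C4 carries a methyl group, a double bond to S5 and a single bond to O6. O6 is bonded to C8, a methylene carbon with two hydrogens, and C8 is bonded to C7. C7 has no hydrogen: besides C8 it holds a furan ring, attached through a ring carbon that is not bonded to the ring oxygen, and a double bond to C2, the terminal methylene carbon. S5 and C2 are the two ends of a chain of six atoms: S5, C4, O6, C8, C7, C2. On the right stands `[CH2:8]=[C:7]([CH2:2][S:5][C:4](C)=[O:6])c1ccoc1`. Here C4-O6 rises to a double bond and S5-C4 drops to a single bond. The carbon C2 has two hydrogens on this side too, now with S5 as its partner. C7-C2 drops to a single bond and C8-C7 rises to a double bond, making C8 the terminal methylene carbon. O6 ends up bonded to C4 alone. Electronic energies in the gas phase are used throughout; a reaction energy is the difference between the reactant and the product, each at its lowest located minimum; one set of geometries, optimised at B3LYP-D3(BJ)/def2-SVP, serves both levels. From M06-2X/def2-TZVP to ωB97M-V/def2-TZVP this step's reaction energy goes from -12.6 kcal/mol to -14.1 kcal/mol: the reaction energy shifts by -1.5 kcal/mol. In this class, with 344 steps counted, the median shift is -1.4 kcal/mol and eight of ten fall between -1.8 kcal/mol and -1.1 kcal/mol; this step, one of those counted, lies inside that span. With a further step of this class in hand, the reaction energy at ωB97M-V/def2-TZVP is estimated as the one at M06-2X/def2-TZVP less 1.4 kcal/mol, with a margin of 0.4 kcal/mol, as far as that span reaches from the median; such a margin covers the move from one level to the other and says nothing of the error left at the second. Worked on this step, -12.6 kcal/mol less 1.4 kcal/mol makes -14.0 kcal/mol; the value computed at ωB97M-V/def2-TZVP is -14.1 kcal/mol, a gap of 0.1 kcal/mol, inside the margin.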